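`C[c:5]1[n:1][n:11][cH:7][n:8][n:10]1.C[C:2](C)=[CH2:3]>>C[C@:5]12[N:1]=[N:11][C@H:7]([N:8]=[N:10]1)[C:2](C)(C)[CH2:3]2`

`C[c:5]1[n:1][n:11][cH:7][n:8][n:10]1.CC(=O)N(C)[C:2](C)=[CH2:3]>>CC(=O)N(C)[C@:2]1(C)[C@H:7]2[N:11]=[N:1][C@:5](C)([N:10]=[N:8]2)[CH2:3]1`

One class holds both reactions shown: taken from left to right as drawn, either one is a Diels-Alder reaction of an azine with an alkene or allene.

One group is swapped between the two structures, and it sits on C2: the methyl member has a methyl group there, and the acetyl(methyl)amino member has the acetyl(methyl)amino group, attached through its nitrogen. Everything else in the drawings matches atom for atom.

Left-hand side, both members: two separate molecules, the azine and an alkene. The azine is a six-membered ring of four nitrogens and two carbons. In it, C5 carries a methyl group and sits between N1 and N10; C7 carries a hydrogen and sits between N11 and N8. The alkene has its double bond between C2 and C3, and C3 is a methylene end.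

Right-hand side, both members: one bicyclic molecule. C5 and C7 are the bridgeheads, linked by N1-N11, by N10-N8 and by C3-C2.

Bonds the right-hand side has and the left-hand side lacks: C5-C3 and C7-C2 form. C3-C2 drops to a single bond. N1-N11 and N10-N8 each rise to a double bond. C5-N1, C5-N10, N8-C7 and N11-C7 each drop to a single bond.

The changed group stands directly on C2 on both sides. C2 is an alkene carbon on the left. On the right it is the ring carbon bonded to C7 and C3, so the group's nitrogen is attached to an atom whose bonds change, and its acetyl part lies further off.

Structures are not part of the comparison: reactants and products are the gas-phase ones in both media; the four reaction energies are electronic energies, computed at B3LYP-D3(BJ)/def2-SVP; two reaction energies within 1.0 kcal/mol of each other are too close to call; otherwise the more negative one is named as the lower; either member's reaction energy is a difference between the separate, relaxed molecules of the two sides: right-hand side less left-hand side.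

Taken in the gas phase, the reaction energy is -21.1 kcal/mol in the methyl member's case and -18.3 kcal/mol in the acetyl(methyl)amino member's: a difference of 2.8 kcal/mol, and the methyl member lies lower.

In a conductor-like polarizable continuum model of acetonitrile the methyl member shows a reaction energy of -20.5 kcal/mol, the acetyl(methyl)amino member one of -16.3 kcal/mol, so that the methyl member lies 4.2 kcal/mol lower.

The difference, the acetyl(methyl)amino member's reaction energy less the methyl member's, is what a formal exchange would cost or give: the acetyl(methyl)amino member's reaction forwards together with the methyl member's backwards.

The methyl member's reaction energy shifts by +0.6 kcal/mol between the gas phase and the conductor-like model of acetonitrile; the acetyl(methyl)amino member's shifts by +2.0 kcal/mol: the difference goes from +2.8 kcal/mol to +4.2 kcal/mol, a change of 1.4 kcal/mol.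

For this class the count runs over 319 pairs, which draw on 277 reactions: a pair's difference changes by a median of 0.7 kcal/mol, against 1.5 kcal/mol for a reaction energy alone, both as sizes; in eight pairs out of ten the change is 1.3 kcal/mol or less; ranking is possible in the gas phase for 233 pairs: in the conductor-like model of acetonitrile the ranking comes out the same in 207, opposite in none, too close to call in 26; the pairs counted for the class include this pair.

In the case of one more pair from this class, take the difference in the conductor-like model of acetonitrile to be its value in the gas phase: within 1.3 kcal/mol of that value eight times out of ten; of the 233 ranked pairs the ranking survives in 207; one reaction energy alone shifts by 1.5 kcal/mol in the median, at least double the 0.7 kcal/mol of a difference; the accuracy of the continuum model is not what these counts test.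

This pair's own difference changes by 1.4 kcal/mol between the two settings, outside the rule's 1.3 kcal/mol; the methyl member stays the lower member, in the gas phase and in the conductor-like model of acetonitrile.

How often such an estimate holds was counted on some computed cases of the class; for further cases it may hold less often.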